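`N#C[C:2]1=[C:7](Cl)[C@H:4]2O[C@@H:3]1[CH:9]=[CH:5]2`

Two bonds have to break, C4-C5 and C3-C9, and the drawing shows none being made between atoms that start apart. The reaction as drawn is `N#C[C:2]1=[C:7](Cl)[C@H:4]2O[C@@H:3]1[CH:9]=[CH:5]2>>N#C[c:2]1[c:7](Cl)[cH:4]o[cH:3]1.[CH:5]#[CH:9]`.

The step drawn here, read from left to right, is a retro-Diels-Alder loss of an alkyne from a 7-oxanorbornadiene to a furan.

On the left, an oxygen bridges C3 and C4, C2 carries the cyano group and C7 carries the chlorine. C9 and C5 make up the other bridge, a two-carbon one with a double bond. On the right, C2-C3 rises to a double bond, C4-C7 rises to a double bond and C7-C2 drops to a single bond, all inside the new furan ring. C9 and C5 leave as a separate small molecule with a triple bond between them.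

That is the bookkeeping of bonds. Now the cost. How high is the barrier for this step? And when one saddle point can be quoted as several numbers, what does each number count, and how far apart do they sit?

We need a common footing before any figure: energies are given in electronic energy at ωB97M-V/def2-TZVP//B3LYP-D3(BJ)/def2-SVP in the gas phase, unless something else is named, and a barrier is counted from the reactant at its lowest located minimum. On that footing the step carries a 43.6 kcal/mol barrier in electronic energy above the reactant at its lowest located minimum at ωB97M-V/def2-TZVP//B3LYP-D3(BJ)/def2-SVP in the gas phase.

The bare electronic energy leaves out the vibrations of the molecule. With the zero-point energy counted, the step shows a 40.2 kcal/mol barrier in electronic energy with zero-point energy above the reactant at its lowest located minimum at ωB97M-V/def2-TZVP//B3LYP-D3(BJ)/def2-SVP in the gas phase. On the geometry's own method, going from electronic energy to electronic energy with zero-point energy at B3LYP-D3(BJ)/def2-SVP in the gas phase lowers the barrier, counted from the reactant at its lowest located minimum, by 3.4 kcal/mol.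

The enthalpy of activation is the heat content of the saddle point minus the heat content of the reactant. For this step the calculation arrives at a 40.8 kcal/mol barrier in enthalpy above the reactant at its lowest located minimum at ωB97M-V/def2-TZVP//B3LYP-D3(BJ)/def2-SVP in the gas phase. The matching shift is plain too: going from electronic energy to enthalpy at B3LYP-D3(BJ)/def2-SVP in the gas phase lowers the barrier, counted from the reactant at its lowest located minimum, by 2.8 kcal/mol.

Next, the step stands at a 39.6 kcal/mol barrier in free energy (harmonic, 1 atm) above the reactant at its lowest located minimum at ωB97M-V/def2-TZVP//B3LYP-D3(BJ)/def2-SVP in the gas phase. A separate treatment of the low modes gives a 39.7 kcal/mol barrier in free energy (low modes after Grimme, 1 atm) above the reactant at its lowest located minimum at ωB97M-V/def2-TZVP//B3LYP-D3(BJ)/def2-SVP in the gas phase. Then comes the choice of standard state, which gives a 39.6 kcal/mol barrier in free energy (harmonic, 1 M) above the reactant at its lowest located minimum at ωB97M-V/def2-TZVP//B3LYP-D3(BJ)/def2-SVP in the gas phase in the harmonic count and a 39.7 kcal/mol barrier in free energy (low modes after Grimme, 1 M) above the reactant at its lowest located minimum at ωB97M-V/def2-TZVP//B3LYP-D3(BJ)/def2-SVP in the gas phase in the other.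

Now hold the atoms where they are and change only the method. One set of structures, the saddle point and the minima on both sides as optimised at B3LYP-D3(BJ)/def2-SVP, gives a barrier in electronic energy above the reactant at its lowest located minimum in the gas phase of 39.3 kcal/mol at B3LYP-D3(BJ)/def2-SVP, 41.3 kcal/mol at B3LYP-D3(BJ)/6-31G(d), 44.8 kcal/mol at ωB97X-D/6-311+G(d,p), 44.5 kcal/mol at ωB97X-D/def2-TZVP and 43.6 kcal/mol at ωB97M-V/def2-TZVP. Taking these one at a time, going from B3LYP-D3(BJ)/def2-SVP to B3LYP-D3(BJ)/6-31G(d)//B3LYP-D3(BJ)/def2-SVP, in electronic energy in the gas phase, raises the barrier, counted from the reactant at its lowest located minimum, by 2.0 kcal/mol. Next, going from B3LYP-D3(BJ)/def2-SVP to ωB97X-D/6-311+G(d,p)//B3LYP-D3(BJ)/def2-SVP, in electronic energy in the gas phase, raises the barrier, counted from the reactant at its lowest located minimum, by 5.5 kcal/mol. And with the remaining functional and basis pairing we checked against the geometry, going from B3LYP-D3(BJ)/def2-SVP to ωB97X-D/def2-TZVP//B3LYP-D3(BJ)/def2-SVP, in electronic energy in the gas phase, raises the barrier, counted from the reactant at its lowest located minimum, by 5.2 kcal/mol.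

That leaves the far side of the saddle point, where the furan and the small molecule have parted.

The step has a reaction energy of 15.4 kcal/mol in electronic energy between the minima at the two ends of the path at B3LYP-D3(BJ)/def2-SVP in the gas phase.

It also has a reaction energy of 17.4 kcal/mol in electronic energy between the minima at the two ends of the path at ωB97M-V/def2-TZVP//B3LYP-D3(BJ)/def2-SVP in the gas phase.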